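In `N/[CH:6]=[CH:1]\[CH3:9].N[CH:3]=[CH2:2]>>N[CH:3]([CH3:2])[CH:6](N)[CH:1]=[CH2:9]`, the bonds to be made are C6-C3 and H9-C2, and the bond to be broken is C9-H9. The bonds that change in this step: a carbon-carbon bond forms, a carbon-hydrogen bond forms, a carbon-hydrogen bond breaks, a carbon-carbon single bond becomes a double bond and two carbon-carbon double bonds become single bonds; the members of its class, steps that start from two molecules, drawn from a public data set and recomputed here, share this pattern. Membership goes by the changing bonds and by which of them share an atom, not by what else the molecules bear; the largest member has 10 non-hydrogen atoms.

What are the two molecules? One is a chain of three carbons, C6, C1 and C9, with a double bond between C6 and C1. C6 bears an amino group and one hydrogen, C1 bears one hydrogen, and C9 is a methyl carbon, with H9 among its three hydrogens. The amino group and C9 stand on the same side of that double bond. The other molecule has two carbons joined by a double bond: C3 bears an amino group and one hydrogen, and C2 is a methylene end.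

What becomes of the remaining bonds? C6-C1 drops to a single bond, C3-C2 drops to a single bond, and C9-C1 rises to a double bond. At the saddle point the reacting atoms C6, C1, C9, H9, C2 and C3 form a ring of six atoms.

What is new in the product? C3 and C6 are now joined, and each bears an amino group and one hydrogen. C2, holding H9, is now a methyl carbon on C3, and C1 and C9 form a vinyl group on C6.

Geometries from B3LYP-D3(BJ)/def2-SVP; on them electronic energies in the gas phase, barriers from the separated molecules. This step's barrier is 31.4 kcal/mol at B3LYP-D3(BJ)/def2-SVP and 42.4 kcal/mol at ωB97M-V/def2-TZVP: it moves by +11.0 kcal/mol. The class's own record, 41 steps computed alike: a median move of +8.4 kcal/mol, eight of ten from +7.5 kcal/mol to +10.1 kcal/mol: this step lies over the upper end of that span. For a next step of this class computed alike: add the class's median to the barrier at B3LYP-D3(BJ)/def2-SVP and allow for 1.7 kcal/mol: in eight of ten or more of these steps the sum lay that near the barrier at ωB97M-V/def2-TZVP. Taken as it is, this step's barrier at B3LYP-D3(BJ)/def2-SVP misses the one at ωB97M-V/def2-TZVP by 11.0 kcal/mol; with the median added it reads 39.8 kcal/mol and misses by 2.6 kcal/mol: outside the allowance. This step is one of the 41 steps counted.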